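The path starts from the two partners, and the step is drawn as `O=C1CC[N+:5](=[CH2:8])[N-:6]1.C/[CH:1]=[CH:3]/[N+](=O)[O-]>>C[C@@H:1]1[CH2:8][N:5]2CCC(=O)[N:6]2[C@H:3]1[N+](=O)[O-]`. The step drawn here, read from left to right, is a 1,3-dipolar cycloaddition of an azomethine imine to an alkene.

The azomethine imine is drawn as a five-membered ring that holds a carbonyl group. N5 and N6 stand side by side in that ring. N5 carries the formal positive charge and a double bond to the methylene carbon C8. N6 carries the formal negative charge and is joined to the carbonyl carbon. In the alkene, C1 bears a methyl group, C3 bears the nitro group, and a double bond joins C1 to C3.

Reading across the arrow, two bonds form: C8-C1 and N6-C3. C8-N5 drops to a single bond, and C1-C3 drops to a single bond. The drawn product holds two five-membered rings that share the bond between the two nitrogen atoms. In it, C8 is a methylene group between N5 and C1, and N6 is bonded to C3. C1 keeps its methyl group and C3 keeps its nitro group.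

To follow these atoms along the path, two conventions are needed. The setting, unless another is named: electronic energy, B3LYP-D3(BJ)/def2-SVP, the gas phase, with a barrier measured from the complex of the two partners. By bond order is meant the Wiberg bond order in the IAO basis, by charge the IAO charge.

Where on the path does the transition state lie? 36% of the stretch of the path in which the bonds change lies before the transition state. This transition state has the endo shape, with the nitro group as the reference. The atoms to look at there are C8 with C1 and N6 with C3: at 36% of the stretch of the path in which the bonds change, the electronic energy at B3LYP-D3(BJ)/def2-SVP in the gas phase is 10.9 kcal/mol above the complex of the two partners, with C8-C1 at 2.00 Å (bond order 0.50), N6-C3 at 2.46 Å (0.21).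

How high does the path reach at that point? The calculation finds a barrier of 10.9 kcal/mol in electronic energy above the complex of the two partners at B3LYP-D3(BJ)/def2-SVP in the gas phase. Beside it stands a barrier of 14.9 kcal/mol in electronic energy above the complex of the two partners at ωB97M-V/def2-TZVP//B3LYP-D3(BJ)/def2-SVP in the gas phase.

How far have the bond changes come at the transition state? Judged by how far the bond changes have come at the transition state, 35% on average (under 40% early, over 60% late), the transition state is early; the per cent of the stretch says where it lies on the way, which is another measure. At the transition state, C8-C1 is further along than N6-C3.

Do the two new bonds change together or one after the other? Along the path C8-C1 changes before N6-C3. C8-C1 has made half of its change by 36% of the stretch of the path in which the bonds change, and N6-C3 has made half of its change by 71% of that stretch. The path runs in one stage.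

The atoms to look at once more are C8 with C1 and N6 with C3: at 100% of the stretch of the path in which the bonds change, the electronic energy at B3LYP-D3(BJ)/def2-SVP in the gas phase is 12.9 kcal/mol below the complex of the two partners, with C8-C1 at 1.56 Å (bond order 0.96), N6-C3 at 1.53 Å (0.93). At 100% of that stretch the path is not yet at its end: the energy there lies 13.4 kcal/mol above the minimum at the product end of the path. The step has a reaction energy of -26.3 kcal/mol in electronic energy between the minima at the two ends of the path at B3LYP-D3(BJ)/def2-SVP in the gas phase.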